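Look at `N[C:3](=[O:1])[CH2:9][C@@H:7]1[O:6][CH2:5]1` and at what it is to become, `N[C:3]([O:1][CH2:5][CH:7]=[O:6])=[CH2:9]`, and ask what a person with only these two drawings would think. The forecaster pictured one cyclic shift through a ring of six atoms. It reasoned that the amide oxygen O1 would swing onto the epoxide methylene C5 from the back of the ring's carbon-oxygen bond. The forecaster thought that O6 would take up the released electron density and would become a carbonyl oxygen on C7. It expected the electrons of the breaking carbon-carbon bond to be pushed toward C3.

What did that mean for the height of the climb? The forecaster argued that opening the small ring would supply the driving force. It held that the amide would give up its stabilization once O1 was committed as an ether oxygen. The forecaster judged that cleaving a carbon-carbon bond would be demanding when only a forming aldehyde could compensate, and that the gas phase would offer no ionic help. From these opposing points it guessed its barrier.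

And the geometry? The forecaster assumed that a single cyclic event should ask all bonds to move as one. It therefore expected a central transition state, with the new oxygen-carbon contact partly made and the carbon-carbon bond clearly stretched.

Now read the drawings yourself. O1-C5 forms, C5-O6 breaks and C9-C7 breaks. That is three bonds made or cut, and the reacting atoms form a ring of six atoms.

What does the calculation give at the saddle point? It finds lengths of 1.83 Å for O1-C5 and 2.13 Å for C5-O6 and 1.60 Å for C9-C7 at the transition state. For a reference, you start from C5-O6 at 1.43 Å at the reactant end of the path and C9-C7 at 1.51 Å. The vibration that carries the molecule over the top is a single imaginary frequency of 561i cm-1. Which bonds move in it? O1-C5 makes up 62% of the stretching of the three forming and breaking bonds in the imaginary mode, and C9-C7 makes up 4% of the stretching of the three forming and breaking bonds in the imaginary mode.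

To ask how far each bond has come you need a convention: bond orders are Wiberg bond orders in the IAO basis and charges are IAO charges, at B3LYP-D3(BJ)/def2-SVP. With that in hand, C5-O6 has made 70% of its change in bond order at the transition state, while O1-C5 has made 50% of its change in bond order. For the carbon-carbon bond, C9-C7 has made 14% of its change in bond order. The calculation also gives on average the three forming and breaking bonds stand at 45% of their change in bond order. On the sequence, along the path O1-C5 changes before C9-C7, and along the path C5-O6 changes before C9-C7. So the forecaster's guess that all bonds would move as one does not hold. As for the shape of the whole route, the path runs in one stage.

Where does the charge go? On the epoxide oxygen the calculation puts -0.41 e on O6 at the reactant end of the path and then -0.65 e on O6 at the transition state.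

Now the energies, and again a convention comes with them: energies are given in electronic energy at M06-2X/def2-TZVP//B3LYP-D3(BJ)/def2-SVP in the gas phase, unless something else is named, and a barrier is counted from the minimum at the reactant end of the path. The calculation gives a 51.2 kcal/mol barrier in electronic energy above the minimum at the reactant end of the path at M06-2X/def2-TZVP//B3LYP-D3(BJ)/def2-SVP in the gas phase. Across the whole step it gives a reaction energy of 12.2 kcal/mol in electronic energy between the minima at the two ends of the path at M06-2X/def2-TZVP//B3LYP-D3(BJ)/def2-SVP in the gas phase.

You can now go through the guesses one at a time. On the look of the saddle point, the blind forecast that the transition state would be central holds: this is a central transition state. On the new bond from the amide oxygen, the blind forecast of 2.00 Å for O1-C5 at the transition state came out 0.17 Å too long. On the carbon-carbon bond, the forecast of 2.10 Å for C9-C7 came out 0.50 Å too long. On the climb, the blind forecast of 38.0 kcal/mol for the barrier in electronic energy above the minimum at the reactant end of the path at M06-2X/def2-TZVP//B3LYP-D3(BJ)/def2-SVP in the gas phase came out 13.2 kcal/mol too low.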